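`O=[CH:1][CH3:7].C[CH:2]=[O:8]`

Four bonds carry this step. C1-H1 breaks and C7-H7 breaks on one molecule of acetaldehyde, `O=[CH:1][CH3:7]`. H1-C2 forms and H7-O8 forms on the other molecule, `C[CH:2]=[O:8]`. The whole change reads `O=[CH:1][CH3:7].C[CH:2]=[O:8]>>O=[C:1]=[CH2:7].C[CH2:2][OH:8]`.

Read from the drawings, one aldehyde gives up two hydrogens from neighbouring carbons, the aldehyde hydrogen H1 from C1 and a methyl hydrogen H7 from C7. Between these carbons, C7-C1 rises to a double bond, which leaves the ketene `[CH2:7]=[C:1]=O`. The second aldehyde takes both hydrogens across its carbonyl group, the former H1 on carbon C2 and the former H7 on oxygen O8. There C2-O8 drops to a single bond, and the product is ethanol, `C[CH2:2][OH:8]`. At the saddle point the reacting atoms C1, H1, C2, O8, H7 and C7 form a ring of six atoms.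

For somebody who plans reactions and reads calculations second-hand, the questions are practical ones. How high is the climb to that ring? What does the exchange of an aldehyde pair for ketene and ethanol cost? And how much do both numbers move when the same structures are handed to another method?

The saddle point and the minima on both sides were optimised at B3LYP-D3(BJ)/def2-SVP, and the convention comes with that: unless something else is named, an energy here is an electronic energy at B3LYP-D3(BJ)/def2-SVP in the gas phase, and a barrier is counted from the separated molecules. For the climb the calculation gives a 44.4 kcal/mol barrier in electronic energy above the separated molecules at B3LYP-D3(BJ)/def2-SVP in the gas phase. For the balance between the two sides it gives a reaction energy of 13.2 kcal/mol in electronic energy between the separate, relaxed molecules of the two sides at B3LYP-D3(BJ)/def2-SVP in the gas phase.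

The nearest relative by name is the same functional with the dispersion term left off. Single points of that kind on the same structures give a 48.0 kcal/mol barrier in electronic energy above the separated molecules at B3LYP/def2-SVP//B3LYP-D3(BJ)/def2-SVP in the gas phase. Read as the share of the correction, at B3LYP-D3(BJ)/def2-SVP, in electronic energy, the D3(BJ) dispersion term lowers the barrier, counted from the separated molecules, by 3.6 kcal/mol. The balance between the two sides comes out as a reaction energy of 13.2 kcal/mol in electronic energy between the separate, relaxed molecules of the two sides at B3LYP/def2-SVP//B3LYP-D3(BJ)/def2-SVP in the gas phase.

Next comes the other functional, with the other basis set. Here the calculation gives a 51.7 kcal/mol barrier in electronic energy above the separated molecules at M06-2X/def2-TZVP//B3LYP-D3(BJ)/def2-SVP in the gas phase. The balance between the two sides is a reaction energy of 9.0 kcal/mol in electronic energy between the separate, relaxed molecules of the two sides at M06-2X/def2-TZVP//B3LYP-D3(BJ)/def2-SVP in the gas phase. Against the level of the geometries, the calculation finds that going from B3LYP-D3(BJ)/def2-SVP to M06-2X/def2-TZVP//B3LYP-D3(BJ)/def2-SVP, in electronic energy in the gas phase, raises the barrier, counted from the separated molecules, by 7.3 kcal/mol.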